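`COC(=O)C[C:9]#[N+:8][S-:4].C1CC1[CH:2]=[CH2:3]>>COC(=O)C[C:9]1=[N:8][S:4][CH2:3][C@@H:2]1C1CC1`

`COC(=O)C[C:9]#[N+:8][S-:4].c1coc([CH:2]=[CH2:3])n1>>COC(=O)C[C:9]1=[N:8][S:4][CH2:3][C@H:2]1c1ncco1`

The pair shown is made of two reactions of a single class: each time, from left to right as drawn, a 1,3-dipolar cycloaddition of a nitrile sulfide to an alkene.

One group is swapped between these two structures: the alkene carries a cyclopropyl ring in the cyclopropyl member and an oxazole ring, joined through the carbon between its nitrogen and oxygen, in the oxazol-2-yl member. On the left of each arrow stand two molecules. One is the nitrile sulfide, the same in both members: a chain of C9, N8 and S4, with a plus charge drawn on N8, a minus charge drawn on S4, and a methylene group carrying the methyl ester on C9. The other is the alkene, with its double bond between C2 and C3; C3 is the terminal methylene end. On the right of each arrow stands one neutral molecule. Two bonds form: C9-C2 and S4-C3. C2-C3 drops to a single bond, and C9-N8, drawn triple on the left, is drawn double on the right. No connection between atoms is lost. Each product holds a five-membered ring of three carbons, one nitrogen and one sulfur. The swapped group stands directly on C2 on both sides of the arrow: on the left on an alkene carbon, on the right on a ring carbon bonded to C9 and C3. That places it on an atom whose bonds change, in both members.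

Which member has the lower, that is the more negative, reaction energy is said only for differences above 1.0 kcal/mol; gas phase and electronic energy are common to the four reaction energies; reactants and products keep the structures optimised at B3LYP-D3(BJ)/def2-SVP, at whichever level their energy is computed; one definition serves both members: right-hand side less left-hand side, taken between the separate, relaxed molecules of the two sides.

The reaction energies at B3LYP/def2-SVP are -38.0 kcal/mol (the cyclopropyl member) and -33.7 kcal/mol (the oxazol-2-yl member), so that the cyclopropyl member lies 4.3 kcal/mol lower.

For the reaction energy at B3LYP-D3(BJ)/def2-SVP the calculation returns -47.7 kcal/mol for the cyclopropyl member and -44.6 kcal/mol for the oxazol-2-yl member, so that the cyclopropyl member lies 3.1 kcal/mol lower.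

Subtracting the cyclopropyl member's reaction energy from the oxazol-2-yl member's gives the energy of a formal exchange: the oxazol-2-yl member's reaction forwards, the cyclopropyl member's backwards.

The cyclopropyl member's reaction energy shifts by -9.7 kcal/mol between B3LYP/def2-SVP and B3LYP-D3(BJ)/def2-SVP; the oxazol-2-yl member's shifts by -10.9 kcal/mol; that takes the difference from +4.3 kcal/mol to +3.1 kcal/mol: a change of 1.2 kcal/mol.

The count for this class covers 1,143 pairs built from 638 reactions: the median sizes are 10.1 kcal/mol for the shift of a reaction energy and 0.8 kcal/mol for the change of a difference; in eight pairs out of ten the change stays at 1.9 kcal/mol or less; a lower member can be named at B3LYP/def2-SVP in 887 pairs: at B3LYP-D3(BJ)/def2-SVP the same member is lower in 799, the other in 6, and the call is too close in 82; this pair is one of the pairs counted for the class.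

Looking ahead to the next pair of this class, the difference at B3LYP-D3(BJ)/def2-SVP can be put equal to the one at B3LYP/def2-SVP, a rule that is off by 1.9 kcal/mol or less eight times out of ten; in 799 of the 887 ranked pairs the lower member stays the same; one reaction energy alone shifts by 10.1 kcal/mol in the median, at least double the 0.8 kcal/mol of a difference; the 1.9 kcal/mol reflects how the differences scatter, not how accurate either level is.

In this pair the difference changes by 1.2 kcal/mol, within the rule's 1.9 kcal/mol; at B3LYP/def2-SVP as at B3LYP-D3(BJ)/def2-SVP, the lower reaction energy belongs to the cyclopropyl member.

How often such an estimate holds was counted on some computed cases of the class; for further cases it may hold less often.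

The reaction energies are better taken from ωB97M-V/def2-TZVP, which on the same geometries gives -54.8 kcal/mol for the cyclopropyl member and -53.1 kcal/mol for the oxazol-2-yl member.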